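Bonds to track in `O=[C:2]1[CH:7]=[C:6](OC(F)(F)F)[C@H:8]1F>>O=[C:2]=[CH:7]/[C:6](OC(F)(F)F)=[CH:8]/F`: C2-C8 is the one that has to break, and no new bond has to be made between separate atoms; the remaining changes are changes of order on C2-C7, C7-C6 and C6-C8.

The step drawn here, read from left to right, is an electrocyclic ring opening of a cyclobutenone to a vinylketene.

The reactant is one neutral molecule with one four-membered ring, and all four ring atoms are carbons: C2, C7, C6 and C8. C2 is the carbonyl carbon. Its oxygen carries no label and stands outside the ring, and its two ring neighbours are C7 and C8. C7 bears one hydrogen and is double-bonded to C6. C6 bears no hydrogen; it carries the trifluoromethoxy group through that group's oxygen and is single-bonded to C8. C8 bears one hydrogen and one fluorine, and it is the one stereocentre in the drawing, with its configuration specified.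

So the two ends of the breaking bond are different: C2 bears the carbonyl oxygen, C8 the fluorine. The trifluoromethoxy group stands on neither end of C2-C8. It sits on C6, the ring neighbour of C8.

C2-C8 breaks and the ring is gone. C2-C7 rises to a double bond, C6-C8 rises to a double bond, and C7-C6 drops to a single bond. Every substituent stays on its carbon, so reactant and product are isomers. What is new in the product is an open chain whose C2 has two double bonds, one to the oxygen and one to C7, which is the ketene unit. C8 has lost its stereocentre and now ends the chain as an alkene carbon bearing its hydrogen and fluorine.

Counted from the reactant at its lowest located minimum; in this class one molecule passes through the saddle point; all at B3LYP-D3(BJ)/def2-SVP, geometries and harmonic frequencies too, as an ideal gas at 298.15 K and 1 atm.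

From electronic to Gibbs free energy a barrier adds three changes: zero-point energy, thermal enthalpy, and entropy times minus the temperature.

The barrier goes from 21.1 kcal/mol in electronic energy to 19.7 kcal/mol in free energy: by -1.4 kcal/mol.

Four in five of 606 counted reactions of the class show a correction from -2.4 kcal/mol to -1.3 kcal/mol, median -1.8 kcal/mol; here it lies inside that range.

Taking 1.8 kcal/mol off the electronic barrier of each of these reactions gave the one in free energy to within 0.6 kcal/mol in at least four cases in five: the margin to keep.

Here: 21.1 kcal/mol less 1.8 kcal/mol leaves 19.3 kcal/mol, against 19.7 kcal/mol computed: 0.4 kcal/mol apart, inside the margin.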